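Student: When the nitrile oxide meets this alkyne, what happens to the bonds along the way, and how high is the climb?

Let us start with what the drawings show. The nitrile oxide is `N#C[C:2]#[N+:1][O-:9]`. Its reacting carbon C2 carries a cyano group and is joined by a triple bond to N1, which bears the formal positive charge; O9, on the other side of N1, bears the formal negative charge. The alkyne is `COC(=O)[C:5]#[C:3]C(F)(F)F`. Here C5 carries the methyl ester group and C3 carries the trifluoromethyl group, and a triple bond joins these two carbons. The product is `COC(=O)[c:5]1[c:2](C#N)[n:1][o:9][c:3]1C(F)(F)F`, a ring of five atoms in which oxygen and nitrogen are neighbours.

Compare the two sides and the bookkeeping is plain. Two bonds form: C2-C5 is a new bond between the carbon with the cyano group and the carbon with the ester, and O9-C3 is a new bond between the oxygen and the carbon with the trifluoromethyl group. The reacting atoms C2, N1, O9, C3 and C5 form a ring of five at the transition state.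

That leaves questions the drawings cannot settle. Where do the atoms stand, and what is the energy, at the start of the stretch in which the bonds change? Where on that stretch is the transition state, and how high is it? Do the bond changes come in one stage or in several?

Two conventions are needed for this. For the energies, what follows is electronic energy at B3LYP-D3(BJ)/def2-SVP in the gas phase wherever nothing else is named, with each barrier counted from the complex of the two partners. For the bonds, by bond order is meant the Wiberg bond order in the IAO basis.

Now walk the path from the reactant end, and watch the two gaps that have to close, the one between the carbons and the one between oxygen and carbon. In the calculation, 2% into the stretch of the path in which the bonds change, the electronic energy at B3LYP-D3(BJ)/def2-SVP in the gas phase stands at 11.8 kcal/mol above the complex of the two partners; C2-C5 is 2.55 Å long (bond order 0.07), O9-C3 is 2.46 Å long (0.07).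

Next, look for the top. On the computed path, the transition state comes at 25% of the stretch of the path in which the bonds change. Judged by how far the bond changes have come, the transition state is early. The climb to that point is a barrier in electronic energy above the complex of the two partners at B3LYP-D3(BJ)/def2-SVP in the gas phase that comes to 16.0 kcal/mol. A second treatment on the same geometry yields a barrier in electronic energy above the complex of the two partners at ωB97M-V/def2-TZVP//B3LYP-D3(BJ)/def2-SVP in the gas phase that comes to 16.5 kcal/mol.

As for the course of the changes, along the path the bonds change in one stage. Each new bond also has its own marker: C2-C5 reaches half of its change at 47% of the stretch of the path in which the bonds change, and O9-C3 reaches half of its change at 57% of that stretch.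

Finally, take a look near the middle of the stretch, past the top, and again read the two closing gaps and their bond orders. There, 51% into the stretch of the path in which the bonds change, the electronic energy at B3LYP-D3(BJ)/def2-SVP in the gas phase stands at 4.3 kcal/mol above the complex of the two partners; C2-C5 is 1.89 Å long (bond order 0.67), O9-C3 is 2.02 Å long (0.51).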